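`C[Si](C)(C)[N:7]=[N+:6]=[N-:2].C[CH:1]=[CH2:4]`

A trimethylsilyl group sits on N7, the end of the azide chain that carries silicon. N6 stands in the middle of that chain with a formal plus charge, and N2 stands at its free end with a formal minus charge. In the alkene, C1 bears a methyl group and one hydrogen, and C4 is a methylene end with two hydrogens. Drawn in full, the step is `C[Si](C)(C)[N:7]=[N+:6]=[N-:2].C[CH:1]=[CH2:4]>>C[Si](C)(C)[N:7]1[N:6]=[N:2][CH2:4][C@H:1]1C`. As drawn, from left to right, this step is a 1,3-dipolar cycloaddition of an azide to an alkene.

Which atoms of the azide meet which atoms of the alkene? The labels pair the ends of the two molecules. Two bonds form: N7-C1 and N2-C4. The nitrogen that carries silicon is thus joined to the carbon that carries the methyl group, and the free nitrogen end is joined to the methylene carbon.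

What becomes of the multiple bonds between these atoms? C1-C4 drops to a single bond, and N7-N6 drops to a single bond. N6 and N2 are joined by a double bond in the drawings on both sides of the arrow. At the transition state, the reacting atoms form a ring of five atoms.

What is new in the product? It holds a five-membered ring of three nitrogens and two carbons, and it is drawn with no formal charges. N7 now bears the trimethylsilyl group, N6 and C1. C1 now bears its methyl group, its hydrogen, N7 and C4, and it is drawn as a stereocentre. C4 now bears N2 and its two hydrogens.

Barriers from the separated molecules, in electronic energy, in the gas phase, on geometries optimised at B3LYP-D3(BJ)/def2-SVP. 24.6 kcal/mol at B3LYP/def2-SVP, 17.2 kcal/mol at B3LYP-D3(BJ)/def2-SVP: this step's barrier moves by -7.4 kcal/mol between the two. That move has a median of -7.8 kcal/mol in its class (443 steps computed alike) and runs from -9.4 kcal/mol to -6.3 kcal/mol in eight of ten: this step lies inside that span. What to allow for on a next step of this class computed alike: 1.6 kcal/mol around the barrier at B3LYP/def2-SVP with the class's median added, as in eight of ten or more of these steps. Held against this step: the sum, 16.8 kcal/mol, lies 0.4 kcal/mol from the barrier at B3LYP-D3(BJ)/def2-SVP, 17.2 kcal/mol: inside the allowance.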